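How much of the new ring exists at the transition state? The step as drawn is `CC[C:4]#[N+:9][N-:7]C.c1ccc([N:8]=[C:5]=[S:1])cc1>>CC[c:4]1[n:9][n:7](C)/[c:5](=[N:8]/c2ccccc2)[s:1]1`. The step drawn here, read from left to right, is a 1,3-dipolar cycloaddition of a nitrile imine to an isothiocyanate. Partner A is `CC[C:4]#[N+:9][N-:7]C`, which bears C4, N7 and N9, and partner B is `[S:1]=[C:5]=[N:8]c1ccccc1`, which bears S1, C5 and N8.

Start with what the drawing shows. An ethyl group sits on C4, a methyl group on N7 and a phenyl group on N8, while N9, between C4 and N7, carries no group. Two bonds must form, C4-S1 and N7-C5. The product contains a ring of five atoms, with the nitrogen that bears the phenyl group standing outside it. In partner B, S1-C5 drops to a single bond, and in partner A, C4-N9 drops to a double bond. Four things are open: how close the reacting ends have come at the saddle point, how far each new bond has come, which partner gives up charge, and what the whole step costs.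

Distances come first. The optimised saddle point has 2.98 Å for C4-S1 and 2.17 Å for N7-C5 at the transition state. A distance needs an end point to be read against, and the path ends with C4-S1 measuring 1.77 Å at the product end of the path and N7-C5 measuring 1.38 Å.

How far has each new bond come? Distance alone leaves that open, and a second measure is needed: by bond order is meant the Wiberg bond order in the IAO basis, by charge the IAO charge, at B3LYP-D3(BJ)/def2-SVP. In the calculation, C4-S1 stands at 8% of its change in bond order at the transition state, and N7-C5 stands at 22% of its change in bond order. On average the two forming bonds stand at 15% of their change in bond order, and this is an early transition state. Among the bonds already present, the saddle point has S1-C5 with a bond order of 1.68 at the transition state, C4-N9 with a bond order of 2.21 and N9-N7 with a bond order of 1.42.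

Which way does charge move between the two molecules? Partner A has given up 0.22 e of charge at the transition state, and partner B has taken up 0.22 e of charge at the transition state. The frontier orbitals give a second reading of that direction: the gap from the HOMO of partner A to the LUMO of partner B at B3LYP-D3(BJ)/def2-SVP, 4.3 eV, is smaller than the gap from the HOMO of partner B to the LUMO of partner A at B3LYP-D3(BJ)/def2-SVP, 6.1 eV.

Now the cost of reaching this point must be known. The setting, unless another is named: electronic energy, B3LYP-D3(BJ)/def2-TZVP//B3LYP-D3(BJ)/def2-SVP, the gas phase, with a barrier measured from the separated molecules. The climb comes out as a 6.0 kcal/mol barrier above the separated molecules, in electronic energy at B3LYP-D3(BJ)/def2-TZVP//B3LYP-D3(BJ)/def2-SVP in the gas phase.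

What does it cost to bend each partner into shape? The electronic distortion energy of partner B at B3LYP-D3(BJ)/def2-SVP in the gas phase, 12.2 kcal/mol, is larger than that of partner A, 5.3 kcal/mol. Bending and attraction can then be set side by side: the 5.3 kcal/mol of electronic energy to distort partner A, the 12.2 kcal/mol of electronic energy to distort partner B and the electronic interaction energy of -14.9 kcal/mol between them add up to the barrier of 2.6 kcal/mol in electronic energy above the separated molecules at B3LYP-D3(BJ)/def2-SVP in the gas phase.

Where does the step end? It closes with a reaction energy that comes to -57.4 kcal/mol between the separate, relaxed molecules of the two sides, in electronic energy at B3LYP-D3(BJ)/def2-TZVP//B3LYP-D3(BJ)/def2-SVP in the gas phase.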